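On seeing `C=[CH:6][C:8](=O)[CH2:1][C:9](=O)CO`, the forecaster thought of a four-centre shift of a carbon atom. The vinyl carbon C6 sits on the carbonyl carbon C8. The methylene carbon C1 joins C8 to the second carbonyl carbon C9, and C9 carries the hydroxymethyl group. In the products, `C=[CH:6][C:9](=O)CO` and `O=[C:8]=[CH2:1]`, C6 is bonded to C9, and C8 keeps only C1 as a carbon neighbour.

What has to happen can be read off the drawings. C9-C6 forms. C1-C9 breaks, and C8-C6 breaks. C1-C8 rises to a double bond. The reacting atoms C6, C8, C1 and C9 form a ring of four atoms at the transition state.

How high would the barrier be? The forecaster reasoned that a shift of a vinyl carbon across such a four-membered array is orbitally disfavoured. It reasoned that no lone pair of a heteroatom stands where it could open another route. In the forecaster's view the far end of the vinyl group could not help either, since C6 was the atom that had to bond to C9. The forecaster thought that the two carbonyl oxygens would steady the charge developing at C8 and C9, and that the ketene fragment would be a stable closed-shell species. The forecaster expected a high barrier all the same, of the kind it judged typical for forbidden four-centre carbon shifts.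

How would the saddle point look? The forecaster expected the breaking bond from C8 to C6 to be clearly stretched, and it expected the forming bond from C9 to C6 to be somewhat longer still. The forecaster reasoned that the electrons would reorganise synchronously. It judged that the overall energy change would count for little against the barrier, so the transition state should lie near the middle of the path.

Now the geometry of the optimised saddle point, beginning with the new bond. The structure has a C9-C6 distance of 1.67 Å at the transition state, on the way to a C9-C6 distance of 1.48 Å at the product end of the path. For this contact, the blind forecast of 2.10 Å for C9-C6 at the transition state is 0.43 Å longer than the calculated value.

The next question is the bond that ties the vinyl carbon to its old carbonyl. It starts from a C8-C6 distance of 1.49 Å at the reactant end of the path, and the saddle point shows a C8-C6 distance of 2.09 Å at the transition state. The forecast of 2.00 Å for C8-C6 is 0.09 Å shorter than the calculated value and counts as a hit.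

The third bond of the ring is C1-C9. The calculation finds a C1-C9 distance of 1.52 Å at the reactant end of the path and a C1-C9 distance of 1.65 Å at the transition state. The saddle point carries a single imaginary frequency of 613i cm-1, and of the stretching of the three forming and breaking bonds in the imaginary mode, C8-C6 makes up 61%.

How far have the bonds come in electronic terms? A convention is needed here: bond orders are Wiberg bond orders in the IAO basis and charges are IAO charges, at B3LYP-D3(BJ)/def2-SVP. By this measure C9-C6 has covered 70% of the way to its product bond order at the transition state, and C8-C6 has covered 70% of the way to its product bond order. For the bond to the methylene carbon, C1-C9 has covered 22% of the way to its product bond order. In the sequence of events, along the path C1-C9 lags behind C9-C6, and along the path C1-C9 lags behind C8-C6. The forecaster's guess that the electrons would reorganise synchronously does not hold. The path has a single stage. On average the three forming and breaking bonds stand at 54% of their change in bond order at the transition state. As to where on the path the saddle point lies, the blind forecast that the transition state would be central holds: the saddle point is central.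

What remains is the energy. The convention comes with it: unless something else is named, an energy here is an electronic energy at ωB97M-V/def2-TZVP on geometries from B3LYP-D3(BJ)/def2-SVP in the gas phase, and a barrier is counted from the minimum at the reactant end of the path. Between its two ends the step comes out with a 22.0 kcal/mol reaction energy in electronic energy between the minima at the two ends of the path at ωB97M-V/def2-TZVP//B3LYP-D3(BJ)/def2-SVP in the gas phase. For the climb itself, the computed result is a barrier in electronic energy above the minimum at the reactant end of the path at ωB97M-V/def2-TZVP//B3LYP-D3(BJ)/def2-SVP in the gas phase that comes to 81.5 kcal/mol. Set against that number, the blind forecast of 60.0 kcal/mol for the barrier in electronic energy above the minimum at the reactant end of the path at ωB97M-V/def2-TZVP//B3LYP-D3(BJ)/def2-SVP in the gas phase lies 21.5 kcal/mol under the calculated value.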